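At the reactant end of the path stands `[H]/N=[C:2]1\[CH-:1][N:8](C)[N@+:5]1(C)N`, with every bond still as drawn. Four atoms make up its ring: C1, C2, N5 and N8. C1 bears the formal negative charge and one hydrogen. N5 bears the formal positive charge, a methyl group and an amino group. N8 carries a methyl group, and C2 holds the imine nitrogen outside the ring.

The product is `[H]/N=[C:2](\[CH:1]=[N:8]\C)[N:5](C)N`, an open chain. Set side by side, the two drawings tell which bonds are involved. N5-N8 breaks, and with it the ring is gone. C1-N8 rises to a double bond. Both formal charges vanish. The whole change reads `[H]/N=[C:2]1\[CH-:1][N:8](C)[N@+:5]1(C)N>>[H]/N=[C:2](\[CH:1]=[N:8]\C)[N:5](C)N`, and the reacting atoms form a ring of four atoms at the transition state.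

Several things are open. How long is N5-N8 when the energy is near its top? Where on the path does the transition state lie? Do the bonds change in one go or in separate phases? And how high is the barrier?

Two conventions are needed for what comes next. For the energies, the level is B3LYP-D3(BJ)/def2-SVP in the gas phase and the energies are given in electronic energy, unless something else is named; a barrier is counted from the minimum at the reactant end of the path. For the bonds, the bond orders are of Wiberg's kind, in the IAO basis.

The place to look on the way up is the link between the two ring nitrogens, the only bond of the ring that is lost. In the calculation, 24% into the stretch of the path in which the bonds change, the electronic energy at B3LYP-D3(BJ)/def2-SVP in the gas phase stands at 10.4 kcal/mol above the minimum at the reactant end of the path; N5-N8 is 1.74 Å long (bond order 0.73).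

Where, then, is the top? According to the computed path, the transition state lies at 30% of the stretch of the path in which the bonds change. As a verdict on its position, judged by how far the bond changes have come, the transition state is early.

How high is that top? The path's own level yields a barrier of 10.8 kcal/mol in electronic energy above the minimum at the reactant end of the path at B3LYP-D3(BJ)/def2-SVP in the gas phase. A single-point energy on the same geometries gives a barrier of 14.7 kcal/mol in electronic energy above the minimum at the reactant end of the path at ωB97M-V/def2-TZVP//B3LYP-D3(BJ)/def2-SVP in the gas phase.

Is the ring opening one event or a chain of events? On this question, along the path the bonds change in one stage.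

What remains is the far side of the top. The same pair of nitrogens is the thing to watch, now with an eye on what is left of their bond and on the energy of the molecule. As a marker for this bond, N5-N8 is half changed at 43% of the stretch of the path in which the bonds change. Beyond that marker, 52% into the stretch of the path in which the bonds change, the electronic energy at B3LYP-D3(BJ)/def2-SVP in the gas phase stands at 6.1 kcal/mol above the minimum at the reactant end of the path; N5-N8 is 1.94 Å long (bond order 0.37).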